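What is actually drawn, and what sits on the reacting atoms? The step as drawn is `FC(F)(F)c1cccc([C:5]([CH:2]=[C:7]=[O:9])=[O:6])c1.C[C:10](C(F)(F)F)=[O:3]>>C[C@:10]1(C(F)(F)F)[O:6][C:5](c2cccc(C(F)(F)F)c2)=[CH:2][C:7](=[O:9])[O:3]1`. On the left, C5 bears an aryl ring that carries a trifluoromethyl group, and C5 has a double bond to O6. C5 is joined to C2, and C2 to C7, the central carbon of a ketene whose oxygen is O9. In the partner, C10 bears a methyl group and a trifluoromethyl group, and C10 has a double bond to O3. The step drawn here, read from left to right, is a [4+2] cycloaddition of an alpha-oxoketene with a carbonyl compound to a 1,3-dioxin-4-one.

Which bonds must change? Two bonds form, O6-C10 and C7-O3. In the drawn product C5-C2 rises to a double bond, while O6-C5, C2-C7 and C10-O3 each drop to a single bond. The ring of the drawn product has six atoms. The drawing says which bonds change; it says nothing of when, or at what cost.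

So what might one expect from the structures alone? The forecaster reasoned that C7 would be the most electrophilic site of the system and that O3 would be the most available nucleophile. It expected C7-O3 to change before O6-C10. It reasoned that the trifluoromethyl group on C10 would help the second closure along in a later part of the same path. The forecaster pictured two stages on that path: attack of O3 on C7, then closure of O6 onto C10. The forecaster expected the transition state to sit midway between complex and product. It reasoned that both partners would be reactive and guessed a barrier accordingly.

Now to test all this against the calculation. Energies are given in electronic energy at B3LYP-D3(BJ)/def2-SVP in the gas phase, unless something else is named, and a barrier is counted from the complex of the two partners. Bond orders are Wiberg bond orders in the IAO basis and charges are IAO charges.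

How long are O6-C10 and C7-O3 on the way up? In the calculation, 24% into the stretch of the path in which the bonds change, the electronic energy at B3LYP-D3(BJ)/def2-SVP in the gas phase stands at 4.3 kcal/mol above the complex of the two partners; O6-C10 is 2.21 Å long (bond order 0.13), C7-O3 is 2.27 Å long (0.11).

Where does the transition state lie? The transition state comes at 46% of the stretch of the path in which the bonds change. The blind forecast that the transition state would be central does not hold: judged by how far the bond changes have come, the transition state is early.

And how high is that saddle? The calculation gives a barrier of 5.3 kcal/mol in electronic energy above the complex of the two partners at B3LYP-D3(BJ)/def2-SVP in the gas phase. Beside it stands a barrier of 9.0 kcal/mol in electronic energy above the complex of the two partners at ωB97M-V/def2-TZVP//B3LYP-D3(BJ)/def2-SVP in the gas phase. The blind forecast of 14.0 kcal/mol for the barrier in electronic energy above the complex of the two partners at B3LYP-D3(BJ)/def2-SVP in the gas phase lies 8.7 kcal/mol over the calculated value.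

Do the two new bonds change together, or one after the other? O6-C10 and C7-O3 are about equally far along at the transition state. The blind forecast that C7-O3 would change before O6-C10 along the path stays open: the calculation does not settle it.

How many stages does the path have? The forecast that the path would run in two stages does not hold: along the path the bonds change in one stage.

And beyond the saddle, how long are O6-C10 and C7-O3? 77% into the stretch of the path in which the bonds change, the electronic energy at B3LYP-D3(BJ)/def2-SVP in the gas phase stands at 3.4 kcal/mol below the complex of the two partners; O6-C10 is 1.72 Å long (bond order 0.62), C7-O3 is 1.65 Å long (0.64).

The point at 77% of that stretch is not the path's end: its energy stands 20.0 kcal/mol above the minimum at the product end of the path. The step has a reaction energy in electronic energy between the minima at the two ends of the path at B3LYP-D3(BJ)/def2-SVP in the gas phase that comes to -23.4 kcal/mol.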